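`C[C:5]#[N+:1][C-:8](c1c(F)c(F)c(F)c(F)c1F)[CH:7]=[CH2:3]>>C[C:5]1=[N:1][C:8](c2c(F)c(F)c(F)c(F)c2F)=[CH:7][CH2:3]1`

`CO[C-:8]([CH:7]=[CH2:3])[N+:1]#[C:5]C>>CO[C:8]1=[CH:7][CH2:3][C:5](C)=[N:1]1`

Taken from left to right as drawn, the one reaction is a 1,5-electrocyclisation of a C-vinyl nitrile ylide and so is the other.

Same in both members: the atom chain C5, N1, C8, C7, C3 on the left-hand side, with a methyl group on C5 and a methylene end at C3. Left-hand side, either member: an open chain in which C5 is triple-bonded to N1, N1 carries a formal plus charge, its neighbour C8 carries a formal minus charge, and C7 is double-bonded to C3. Right-hand side, either member: a five-membered ring with one nitrogen in it and no formal charges.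

Changes from left to right, the same for both: C5-C3 forms, and this new bond closes the ring. C7-C3 drops to a single bond. C8-C7 rises to a double bond. The link between C5 and N1, drawn triple on the left, is drawn double on the right. No bond breaks in the drawing, and no atom leaves.

The one group that differs stands on C8: the pentafluorophenyl member has a pentafluorophenyl ring there, attached through a ring carbon, and the methoxy member has a methoxy group, attached through its oxygen. On the left-hand side the group is on the formally negative C8; on the right-hand side it is on the ring atom C8, double-bonded to C7. Either way it sits directly on an atom whose bonds change, two bonds away from each end of the new C5-C3 bond.

What is compared throughout is the reaction energy at B3LYP-D3(BJ)/def2-SVP in the gas phase; which member has the lower, that is the more negative, reaction energy is said only for differences above 1.0 kcal/mol; both reaction energies are defined alike: the difference between the reactant and the product, each at its lowest located minimum, with the left-hand side subtracted; the structures of reactants and products were optimised once, at B3LYP-D3(BJ)/def2-SVP, and their harmonic frequencies come from that level too; in the free energies the temperature is 298.15 K and each molecule is an ideal gas at 1 atm.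

Taken in electronic energy, the reaction energy is -41.8 kcal/mol in the pentafluorophenyl member's case and -45.8 kcal/mol in the methoxy member's, so that the methoxy member lies 4.0 kcal/mol lower.

The reaction energies in free energy are -38.5 kcal/mol (the pentafluorophenyl member) and -41.8 kcal/mol (the methoxy member); the methoxy member's reaction energy is the lower of the two, by 3.3 kcal/mol.

The difference, the methoxy member's reaction energy less the pentafluorophenyl member's, is what a formal exchange would cost or give: the methoxy member's reaction forwards together with the pentafluorophenyl member's backwards.

The step from electronic energy to free energy changes the reaction energy of the pentafluorophenyl member by +3.3 kcal/mol and that of the methoxy member by +4.0 kcal/mol; with its sign, the difference is -4.0 kcal/mol before and -3.3 kcal/mol after the change, 0.7 kcal/mol apart.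

For this class the count runs over 112 pairs, which draw on 98 reactions: a pair's difference changes by a median of 0.6 kcal/mol, against 3.9 kcal/mol for a reaction energy alone, both as sizes; in eight pairs out of ten the change is 1.1 kcal/mol or less; of 81 pairs with a lower member in electronic energy, that member is still the lower in free energy in 78, the other one in none, and the call is too close in 3; this pair is part of that count.

For a pair of the class that was not counted, the difference in free energy can be put equal to the one in electronic energy, a rule that is off by 1.1 kcal/mol or less eight times out of ten; of the 81 ranked pairs the ranking survives in 78; one reaction energy alone shifts by 3.9 kcal/mol in the median, at least double the 0.6 kcal/mol of a difference; the accuracy of the harmonic treatment is not what these counts test.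

Held against that rule, this pair's difference changes by 0.7 kcal/mol, within the rule's 1.1 kcal/mol; and the methoxy member keeps the lower reaction energy from electronic energy to free energy.

How often such an estimate holds was counted on some computed cases of the class; for further cases it may hold less often.

B3LYP-D3(BJ)/def2-SVP puts the electronic reaction energies too high: on the same geometries ωB97M-V/def2-TZVP gives -51.7 kcal/mol for the pentafluorophenyl member and -54.4 kcal/mol for the methoxy member.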